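`C/[N:5]=[N+:1](\C)[N-:9]C(=O)C(F)(F)F.C[C:4]#[CH:8]>>C[N:5]1[N:1](C)[N:9](C(=O)C(F)(F)F)[CH:8]=[C:4]1C`

`C/[N:5]=[N+:1](\C)[N-:9]C(=O)C(F)(F)F.CO[C:4]#[CH:8]>>CO[C:4]1=[CH:8][N:9](C(=O)C(F)(F)F)[N:1](C)[N:5]1C`

Read from left to right, both reactions drawn here are of one class: each is a 1,3-dipolar cycloaddition of an azimine to an alkyne.

One group separates the two reactions: the alkyne carbon C4 bears a methyl group in the methyl member and a methoxy group, attached through its oxygen, in the methoxy member. The other alkyne carbon, C8, carries a hydrogen in both members, and each alkyne is terminal. The azimine is the same molecule in both reactions: an open chain of three nitrogens, N5, N1 and N9. N5 bears a methyl group and is drawn with a double bond to N1. The central N1 bears a second methyl group and the formal positive charge. N9 bears the formal negative charge and a trifluoroacetyl group, attached through its carbonyl carbon. In both members two bonds form, N5-C4 and N9-C8, joining the two ends of the nitrogen chain to the two alkyne carbons, and no bond is drawn as breaking. N5-N1 drops to a single bond, and C4-C8, a triple bond in the alkyne, is drawn as a double bond in the product. The changed group sits directly on C4, an atom that gains a bond to N5. Each product is a neutral five-membered ring of three nitrogens and two carbons, with the methyl, methyl and trifluoroacetyl groups still on N5, N1 and N9 and the varied group still on C4.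

The level B3LYP-D3(BJ)/def2-SVP and the gas phase apply to every barrier here; either member's barrier starts from the separated molecules; each structure is optimised at B3LYP-D3(BJ)/def2-SVP, and the harmonic frequencies are computed on it at the same level; no lower barrier is named where the two lie within 1.0 kcal/mol; 298.15 K and 1 atm, ideal gas, are the conditions of the free energies; at the saddle point the two molecules move as one: of two molecules' translation and rotation only one molecule's is left, and the free energy counts that loss where the electronic energy does not. In electronic energy, the methyl member has a barrier of 8.3 kcal/mol and the methoxy member one of 4.9 kcal/mol: the two lie 3.4 kcal/mol apart, and the methoxy member has the lower barrier. The methyl member's barrier stands at 23.1 kcal/mol and the methoxy member's at 19.1 kcal/mol in free energy; the methoxy member's is the lower by 4.0 kcal/mol. From electronic energy to free energy the methyl member's barrier moves by +14.8 kcal/mol and the methoxy member's by +14.2 kcal/mol; taken as the methoxy member's barrier less the methyl member's, the gap is -3.4 kcal/mol in electronic energy and -4.0 kcal/mol in free energy, a move of 0.6 kcal/mol. Taking the counted pairs of the class together, 532 pairs of 359 reactions, the median size of a barrier's move is 13.1 kcal/mol, that of a gap's move 0.5 kcal/mol; 1.0 kcal/mol or less is the move of eight gaps in ten; where the gap is called in electronic energy, in 355 pairs, the order holds in free energy in 315, turns in 1 and is too close to call in 39; this pair is one of those counted. When a further pair of the class is taken up, take the gap in electronic energy as the estimate of the gap in free energy, usually to within 1.0 kcal/mol; against a gap's 0.5 kcal/mol, a barrier's own median move is 13.1 kcal/mol: twice as much or more; the 1.0 kcal/mol comes from the spread of the gaps' moves and says nothing of the error of the harmonic treatment. With 0.6 kcal/mol, the move of this pair's gap lies within the allowance of 1.0 kcal/mol; the order of the two holds, with the methoxy member the lower in electronic energy as in free energy.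

How often such an estimate holds was counted on some computed cases of the class; for further cases it may hold less often.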